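`C/[N+:1]([CH2-:7])=[CH:9]\C#N.COC[C:2]#[CH:4]`

The reactant `[CH2-:7]/[N+:1](C)=[CH:9]/C#N` is common to both reactions: a methyl group sits on N1, C7 is a methylene end, and C9 carries a cyano group. Its partner is a terminal alkyne with hydrogen on C4 and the varied group on C2: a methoxymethyl group in `[CH:4]#[C:2]COC` and a trifluoromethyl group in `[CH:4]#[C:2]C(F)(F)F`. In the methoxymethyl group the oxygen stands one carbon away from C2, while in the trifluoromethyl group three fluorines sit on the carbon bonded to C2. The drawn products show that C9-C4 and C7-C2 form in the same step. The varied group therefore sits directly on an atom that gains a bond.

Working from the structures, the forecaster reasoned that the filled orbital of the dipole would feed the empty orbital of the alkyne. It reasoned that a trifluoromethyl group on C2 would pull density out of the triple bond and lower that empty orbital. It thought that the methoxymethyl alkyne would behave much like a simple alkyl-substituted alkyne, a poor partner for an electron-rich dipole. The forecaster expected the trifluoromethyl alkyne to have the lower barrier. It guessed a size for the gap between the two as well.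

Energies are given in electronic energy at ωB97M-V/def2-TZVP//B3LYP-D3(BJ)/def2-SVP in the gas phase, unless something else is named, and a barrier is counted from the separated molecules. The blind forecast that the trifluoromethyl member would have the lower barrier holds: the barrier in electronic energy above the separated molecules at ωB97M-V/def2-TZVP//B3LYP-D3(BJ)/def2-SVP in the gas phase for the methoxymethyl member, 1.3 kcal/mol, is higher than that for the trifluoromethyl member, -3.3 kcal/mol. On the size of the difference, the blind forecast of 4.0 kcal/mol for the gap by which the trifluoromethyl member would lie below the other, both barriers taken in electronic energy above the separated molecules at ωB97M-V/def2-TZVP//B3LYP-D3(BJ)/def2-SVP in the gas phase, came out 0.6 kcal/mol too small, which counts as a hit. From one member to the other, the barrier in electronic energy above the separated molecules at ωB97M-V/def2-TZVP//B3LYP-D3(BJ)/def2-SVP in the gas phase of the methoxymethyl member lies 4.6 kcal/mol above that of the trifluoromethyl member.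

The varied group stands on C2. The bond to ask about next is C7-C2. C7-C2 at the transition state of the methoxymethyl member, 2.40 Å, is shorter than that bond at the transition state of the trifluoromethyl member, 2.47 Å. C4 is the other reacting atom of the alkyne, and for its bond to C9, C9-C4 at the transition state of the methoxymethyl member, 2.45 Å, is shorter than that bond at the transition state of the trifluoromethyl member, 2.53 Å. Each member can also be read by itself: C9-C4 at the transition state of the methoxymethyl member, 2.45 Å, is longer than C7-C2, 2.40 Å, and C7-C2 at the transition state of the trifluoromethyl member, 2.47 Å, is shorter than C9-C4, 2.53 Å.

Turning from distances to the progress of the bonds, the bond orders are of Wiberg's kind, in the IAO basis, at B3LYP-D3(BJ)/def2-SVP. On that measure, C7-C2 and C9-C4 are about equally far along at the transition state of the methoxymethyl member, and at the transition state of the trifluoromethyl member, C9-C4 and C7-C2 are about equally far along. The transition state is early in both members. The two members are about the same in the mean share of their change in bond order that the two forming bonds have made and the synchronicity, all at the transition state. The step ends at the ring products, where the reaction energy in electronic energy between the separate, relaxed molecules of the two sides at ωB97M-V/def2-TZVP//B3LYP-D3(BJ)/def2-SVP in the gas phase for the trifluoromethyl member, -83.9 kcal/mol, is lower than that for the methoxymethyl member, -79.3 kcal/mol.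

Which way does the C7-C2 distance at the transition state go with the barrier in this pair?

In this pair the lower barrier in electronic energy above the separated molecules at ωB97M-V/def2-TZVP//B3LYP-D3(BJ)/def2-SVP in the gas phase goes with the longer C7-C2 distance at the transition state.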